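Exam question: what happens to the bonds in the step `C[N-:2][N+:9]#[C:4]C(F)(F)F.C[C:1](c1ncco1)=[S:5]>>C[N:2]1[N:9]=[C:4](C(F)(F)F)[S:5][C@:1]1(C)c1ncco1`, and what does it cost in energy?

Start with the drawn structures. In the first molecule, N9 stands between N2 and C4 and carries no group of its own. A methyl group sits on N2 and a trifluoromethyl group on C4. In the second molecule, C1 carries a methyl group and an oxazole ring and is doubly bonded to S5. Partner A is `C[N-:2][N+:9]#[C:4]C(F)(F)F`, which bears N2, C4 and N9, and partner B is `C[C:1](=[S:5])c1ncco1`, which bears C1 and S5.

As drawn, from left to right, this step is a 1,3-dipolar cycloaddition of a nitrile imine to a thiocarbonyl group.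

Two bonds form: C4-S5 and N2-C1. As drawn, S5-C1 drops to a single bond, while C4-N9 is triple on the left and double on the right. The product holds a five-membered ring of N2, N9, C4, S5 and C1, and C1 is now bonded to N2 as well as to S5.

This leaves several questions open. How long are the forming bonds at the transition state, and how far has each come? The charges are IAO charges and the bond orders are of Wiberg's kind, in the IAO basis, at B3LYP-D3(BJ)/def2-SVP. The saddle point shows lengths of 2.51 Å for C4-S5 and 2.94 Å for N2-C1 at the transition state, and the product has C4-S5 at 1.78 Å at the product end of the path and N2-C1 at 1.48 Å. In bond order, C4-S5 has made 22% of its change in bond order at the transition state, and N2-C1 has made 8% of its change in bond order. How much of the bonding already present in the partners remains at this point? The optimised structure has a bond order of 2.00 for C4-N9, a bond order of 1.64 for S5-C1 and a bond order of 1.57 for N2-N9. Where does this point lie between the two ends of the path? The saddle point is early.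

Does either partner give electrons to the other? The transition state carries a net charge of -0.01 e on partner A at the transition state and a net charge of 0.01 e on partner B at the transition state.

Next come the energies. The level is ωB97X-D/def2-TZVP//B3LYP-D3(BJ)/def2-SVP in the gas phase and the energies are given in electronic energy, unless something else is named; a barrier is counted from the complex of the two partners. What does it cost to bend each partner into its shape at the saddle point? The electronic distortion energy of partner A at B3LYP-D3(BJ)/def2-SVP in the gas phase, 4.3 kcal/mol, is larger than that of partner B, 0.5 kcal/mol. Between the bent partners, the calculation finds an electronic interaction energy of -11.7 kcal/mol between the two distorted partners at the transition state at B3LYP-D3(BJ)/def2-SVP in the gas phase.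

How high is the step, and where does it end? The climb comes out as a barrier of 4.4 kcal/mol in electronic energy above the complex of the two partners at ωB97X-D/def2-TZVP//B3LYP-D3(BJ)/def2-SVP in the gas phase. The step ends with a reaction energy in electronic energy between the minima at the two ends of the path at ωB97X-D/def2-TZVP//B3LYP-D3(BJ)/def2-SVP in the gas phase that comes to -58.4 kcal/mol.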